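The question: how high is the barrier of the step `C[C:3](=[O:4])[N:8](C)[SiH2:2]Cc1ccccc1>>C/[C:3]([O:4][SiH2:2]Cc1ccccc1)=[N:8]\C`, how long are its two silicon bonds at the transition state, and where on the path does that transition state stand?

The forecaster could see the drawn structures and the bonds that change. It could see no number of the calculation. In the reactant, Si2 is bonded to N8 and carries two hydrogens and a benzyl group. N8 also carries a methyl group and is bonded to C3. C3 carries a methyl group and is double-bonded to O4. In the product, Si2 is bonded to O4 and N8 is double-bonded to C3. Si2-O4 forms and Si2-N8 breaks, N8-C3 rises to a double bond, and C3-O4 drops to a single bond. As drawn, from left to right, this step is a 1,3-shift of a silyl group from nitrogen to oxygen.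

The forecaster pictured Si2 bound at once to N8 and O4 at the transition state. It reasoned that silicon would tolerate such a five-coordinate center. The forecaster reasoned that O4 would be a ready nucleophile toward silicon. N8 should be a competent leaving partner once its lone pair passed into the new carbon-nitrogen double bond. The two hydrogens and the benzyl group on Si2 should leave the approach of O4 open. The main cost was expected to come from the small ring closed through C3. The forecaster assumed that conjugation in the product would keep the other cost small. From these features the forecaster inferred a value for the free-energy barrier. Both silicon bonds should be stretched at the transition state but still unbroken. The forecaster pictured silicon bridging almost symmetrically between N8 and O4. The forecaster concluded that reactant and product would be close in stability; it reasoned that the transition state would be central.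

Now the energies. Energies are given in free energy (harmonic, 1 atm) at ωB97M-V/def2-TZVP//B3LYP-D3(BJ)/def2-SVP in the gas phase and a barrier is counted from the minimum at the reactant end of the path, unless something else is named. The calculation assigns the step a reaction energy of 5.0 kcal/mol at ωB97M-V/def2-TZVP//B3LYP-D3(BJ)/def2-SVP in the gas phase, in free energy (harmonic, 1 atm), between the minima at the two ends of the path. At this level and between these minima, the product lies further above the reactant than the forecast of close stability suggested. The climb to the transition state comes out as a 12.3 kcal/mol barrier at ωB97M-V/def2-TZVP//B3LYP-D3(BJ)/def2-SVP in the gas phase, in free energy (harmonic, 1 atm), above the minimum at the reactant end of the path. The blind forecast of 22.0 kcal/mol for the barrier in free energy (harmonic, 1 atm) above the minimum at the reactant end of the path at ωB97M-V/def2-TZVP//B3LYP-D3(BJ)/def2-SVP in the gas phase came out 9.7 kcal/mol too high.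

The optimised saddle point has a single imaginary frequency of 196i cm-1. The path has a single stage.

Next come the two silicon bonds. The bond that breaks shows Si2-N8 at 1.79 Å at the reactant end of the path, then Si2-N8 at 2.04 Å at the transition state. The forecast of 2.05 Å for Si2-N8 came out 0.01 Å too long, which counts as a hit. The bond that forms shows Si2-O4 at 1.71 Å at the product end of the path, and the saddle region has Si2-O4 at 1.90 Å at the transition state. The forecast of 2.00 Å for Si2-O4 came out 0.10 Å too long, which counts as a hit.

The electronic structure of the same point comes next. Charges are IAO charges and bond orders are Wiberg bond orders in the IAO basis, at B3LYP-D3(BJ)/def2-SVP. The two silicon bonds carry a bond order of 0.48 for Si2-O4 at the transition state and a bond order of 0.44 for Si2-N8. Around C3 the computed structure has a bond order of 1.55 for N8-C3 and a bond order of 1.26 for C3-O4. Si2 carries 0.90 e on Si2 at the reactant end of the path, then 0.93 e on Si2 at the transition state. N8 carries -0.43 e on N8 at the reactant end of the path, then -0.35 e on N8 at the transition state.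

How far have the bonds come? Si2-O4 stands at 64% of its change in bond order. Si2-N8 stands at 48% of its change in bond order. Si2-O4 is further along than Si2-N8 at the transition state. The two forming and breaking bonds have made 56% of their change in bond order on average at the transition state, and the calculation assigns a synchronicity of 0.86 at the transition state. In the motion across the barrier, Si2-O4 makes up 42% of the stretching of the two forming and breaking bonds in the imaginary mode, and Si2-N8 makes up 58% of the stretching of the two forming and breaking bonds in the imaginary mode.

Last, the place of the transition state on the path. The blind forecast that the transition state would be central holds: the transition state is central.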